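The question is which bonds change in `O=[C:3]1[C@H:10]2[CH:1]=[C:11](C(F)(F)F)[C@@H:6]([O:7]1)[C:2](c1cccs1)=[CH:8]2>>O=[C:3]=[O:7].FC(F)(F)[c:11]1[cH:1][cH:10][cH:8][c:2](-c2cccs2)[cH:6]1`, and what the calculation gives for this step.

The trifluoromethyl group stands on C11 and a thiophene ring stands on C2; C11 and C2 are both bonded to C6, the bridgehead carbon that carries O7 and one hydrogen.

As drawn, from left to right, this step is a retro-Diels-Alder loss of carbon dioxide from the bicyclic adduct of a 2-pyrone and an alkyne.

The reactant `O=[C:3]1[O:7][C@H:6]2[C:2](c3cccs3)=[CH:8][C@@H:10]1[CH:1]=[C:11]2C(F)(F)F` is a single bicyclic molecule whose second bridgehead, C10, also carries one hydrogen. Three bridges join C6 and C10: a lactone bridge of O7 and C3, with the carbonyl oxygen on C3, and two carbon bridges, C1-C11 and C8-C2, each drawn with a double bond.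

The product side has two molecules. One is carbon dioxide, `O=[C:3]=[O:7]`, built from C3, O7 and the carbonyl oxygen. The other is `FC(F)(F)[c:11]1[cH:1][cH:10][cH:8][c:2](-c2cccs2)[cH:6]1`, a benzene ring of the six carbons C1, C10, C8, C2, C6 and C11, on which the trifluoromethyl group and the thiophene ring stand meta to each other, with C6 between them.

Two bonds break, C10-C3 and C6-O7, and no new bond joins two atoms that were apart. O7-C3 rises to a double bond. C1-C11 and C8-C2, drawn double in the reactant, become bonds of the benzene ring. C10-C1, C10-C8, C11-C6 and C6-C2, drawn single in the reactant, gain double-bond character as bonds of that ring.

Everything here is at B3LYP-D3(BJ)/def2-SVP in the gas phase, the geometries and harmonic frequencies too; in this class one molecule becomes two; each reaction energy is the difference between the separate, relaxed molecules of the two sides: what the product side has, less what the reactant side has.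

This step's reaction energy is -46.1 kcal/mol in electronic energy and -48.4 kcal/mol with zero-point energy: a correction of -2.3 kcal/mol.

Every vibration keeps some energy even at absolute zero, its zero-point energy; where one molecule splits, some of its vibrations turn into translation and rotation of the two parts, which takes from the product side's zero-point energy.

For the 8,144 computed steps of whatever class in which one molecule becomes two, the largest with 24 non-hydrogen atoms, the middle one of the corrections is -3.8 kcal/mol; four in five stay between -5.0 kcal/mol and -2.4 kcal/mol; without a class to go by, the estimate is the electronic reaction energy less 3.8 kcal/mol, give or take 1.4 kcal/mol.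

The 367 steps counted for this class have their median correction at -2.1 kcal/mol, and four in five of the corrections lie between -2.4 kcal/mol and -1.6 kcal/mol; this step lies inside that range.

The reaction energy with zero-point energy of a further step of this class is estimated by its electronic reaction energy less 2.1 kcal/mol, the margin being 0.5 kcal/mol (how far that range reaches from its median); the two margins come from how far the corrections scatter; the error of the level itself is in neither.

This step by the coarser rule: -49.9 kcal/mol, against -48.4 kcal/mol from the calculation, a gap of 1.5 kcal/mol, outside that rule's margin of 1.4 kcal/mol.

By the class's median, -46.1 kcal/mol less 2.1 kcal/mol, the estimate for this step is -48.2 kcal/mol: a gap of 0.2 kcal/mol to the computed -48.4 kcal/mol, inside the class's margin of 0.5 kcal/mol; on this step the class's rule is the closer of the two.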